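`[BH3-:4][NH3+:7].c1coc([C:9](C2CC2)=[O:5])n1`

Bonds to make: H7-O5 and H4-C9. Bonds to break: H7-N7 and B4-H4. The whole thing as drawn: `[BH3-:4][NH3+:7].c1coc([C:9](C2CC2)=[O:5])n1>>[BH2:4][NH2:7].c1coc([C@H:9](C2CC2)[OH:5])n1`. The step drawn here, read from left to right, is a transfer of two hydrogens from an amine borane to a carbonyl group.

Each hydrogen changes partner: H7 goes from N7 to O5, and H4 goes from B4 to C9. On the left, `[BH3-:4][NH3+:7]` has B4 and N7 bonded to each other, a formal minus charge on B4, a formal plus charge on N7, and three hydrogens on each of the two atoms. The other partner, `c1coc([C:9](C2CC2)=[O:5])n1`, has C9 double-bonded to O5, and C9 also bears two rings. One ring is made of three carbons; the other has five members, with one oxygen and one nitrogen in it. On the right, `[BH2:4][NH2:7]` has B4 and N7 still bonded, with two hydrogens on each and both formal charges gone. Its partner `c1coc([C@H:9](C2CC2)[OH:5])n1` has the former H4 on C9 and the former H7 on O5, and C9-O5 drops to a single bond.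

Conventions, so I keep them straight: energies are given in electronic energy at B3LYP-D3(BJ)/def2-SVP in the gas phase, unless something else is named, and a barrier is counted from the complex of the two partners. Also, by bond order is meant the Wiberg bond order in the IAO basis.

Four bonds to keep an eye on along the path: H7-O5, H4-C9, H7-N7 and B4-H4. At 3% of the stretch of the path in which the bonds change the electronic energy at B3LYP-D3(BJ)/def2-SVP in the gas phase is 7.7 kcal/mol above the complex of the two partners, with H7-O5 at 1.65 Å (bond order 0.11), H4-C9 at 2.06 Å (0.05), H7-N7 at 1.04 Å (0.79), B4-H4 at 1.22 Å (0.90).

Now the top of the climb. Where does the transition state lie? The transition state comes at 42% of the stretch of the path in which the bonds change. The calculation finds a barrier in electronic energy above the complex of the two partners at B3LYP-D3(BJ)/def2-SVP in the gas phase that comes to 16.5 kcal/mol. Next to it, the computed profile has a barrier in electronic energy above the complex of the two partners at ωB97M-V/def2-TZVP//B3LYP-D3(BJ)/def2-SVP in the gas phase that comes to 18.5 kcal/mol. How far have the four bonds come at that point, by bond order? The four forming and breaking bonds have made 41% of their change in bond order at the transition state, on average: by that measure (under 40% early, over 60% late) it is central; where it lies on the way, in per cent of the stretch, is another measure.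

Now H7, the hydrogen that N7 gives up to O5. Do H7-N7 and H7-O5 change one after the other, or in the same motion? Along the path H7-O5 and H7-N7 change together. And at H4, how do B4-H4 and H4-C9 compare at the transition state? At the transition state, B4-H4 and H4-C9 are about equally far along. Along the path the bonds change in one stage.

Now back to H7-O5 and H4-C9, the two new bonds, with H7-N7 and B4-H4 alongside. At 97% of the stretch of the path in which the bonds change the electronic energy at B3LYP-D3(BJ)/def2-SVP in the gas phase is 1.6 kcal/mol below the complex of the two partners, with H7-O5 at 0.97 Å (bond order 0.80), H4-C9 at 1.12 Å (0.84), H7-N7 at 1.93 Å (0.08), B4-H4 at 1.87 Å (0.08). At 97% of that stretch the path is not yet at its end: the energy there lies 7.0 kcal/mol above the minimum at the product end of the path. The calculation gives a reaction energy of -8.6 kcal/mol in electronic energy between the minima at the two ends of the path at B3LYP-D3(BJ)/def2-SVP in the gas phase.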